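The problem is set as follows. Given the rearrangement `C[C@@:2](N)(/[N:5]=[CH:3]\N)[OH:4]>>C/[C:2](N)=[N:5]\[C@@H:3](N)[OH:4]`, in which a hydroxyl group changes its carbon within one molecule, what barrier and what reaction energy does the calculation give? On the convention of the answer: the level is B3LYP-D3/TZVP in the gas phase and the energies are given in electronic energy, unless something else is named; a barrier is counted from the reactant as the data set optimised it on its own. The saddle point and the energies, at B3LYP-D3/TZVP, come from the RGD1 data set, which assigned the saddle point to this reaction with a trained classifier and reports no path followed from it at a DFT level; ours, on the data set's geometries, are the bond orders and charges, at B3LYP-D3(BJ)/def2-SVP. The data set lists this step in the opposite direction: the side told here as the reactant is the one that it lists as the product, and the barrier told here is counted from the data set's own energies of the saddle point and of that side.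

The solution begins with the drawn structures. In the reactant, C2 is a saturated carbon bearing a methyl group, an amino group, the hydroxyl oxygen O4 and the nitrogen N5. N5 is doubly bonded to C3, and C3 carries a hydrogen and an amino group of its own. In the product, O4 sits on C3, which is now the saturated carbon, and the double bond lies between C2 and N5. Two sigma bonds therefore change: C2-O4 breaks and C3-O4 forms. Within the nitrogen bridge, C2-N5 rises to a double bond and C3-N5 drops to a single bond. The reacting atoms C2, N5, C3 and O4 make up a ring of four atoms at the saddle point, and the product side is one molecule.

What remains to be asked is how high such a four-membered arrangement lies and how the oxygen is shared between the two carbons. The forecaster reasoned that a four-centre shift should be costly. It reasoned that the lone pairs on oxygen could engage C3 while the bond to C2 was still partly intact. The forecaster argued that the two amino groups would stabilise positive charge building up on C2 and C3, and that the hydroxyl group would take on anionic character. The forecaster pictured the transition state as a tight ion pair kept within a ring. It thought that such charge separation would remain expensive in the gas phase, and that the pinched angles at the oxygen bridge would add to the cost. On the geometry, the forecaster reasoned that C2 and C3 should behave alike because they differ only by a methyl group against a hydrogen. It expected both partial carbon-oxygen bonds to be stretched to roughly equal lengths, with the oxygen expected to stay in bonding contact with both carbons. The forecaster thought that the methyl group on C2 should make the breaking bond marginally the looser of the two.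

For the height of the saddle point, the calculation gives a 47.8 kcal/mol barrier in electronic energy at B3LYP-D3/TZVP in the gas phase (above the reactant as the data set optimised it on its own). On the barrier: the blind forecast of 38.0 kcal/mol for the barrier in electronic energy at B3LYP-D3/TZVP in the gas phase (above the reactant as the data set optimised it on its own) lies 9.8 kcal/mol under the calculated value.

The geometry of the ring comes next, where the calculation places lengths of 2.15 Å for C2-O4 and 2.28 Å for C3-O4 at the transition state. On the breaking bond: the forecast of 1.97 Å for C2-O4 is 0.18 Å shorter than the calculated value. On the forming bond: the forecast of 1.93 Å for C3-O4 is 0.35 Å shorter than the calculated value. The guess that the breaking bond would be the looser did not hold, since C2-O4 comes out shorter than C3-O4.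

How the oxygen is bound at these distances is a matter of bond orders and charges, and here charges are IAO charges and bond orders are Wiberg bond orders in the IAO basis, at B3LYP-D3(BJ)/def2-SVP on the data set's geometries. The calculation gives a bond order of 0.30 for C2-O4 at the transition state and a bond order of 0.24 for C3-O4. On how far each has come: C2-O4 has made 69% of its change in bond order, and C3-O4 has made 25% of its change in bond order. Within the nitrogen bridge the calculation gives a bond order of 1.29 for C2-N5 and a bond order of 1.36 for C3-N5. The distribution of charge at the same geometry is described by a charge of -0.83 e on O4, with a charge of 0.38 e on C2 and a charge of 0.26 e on C3. On the position of the saddle point between the two sides: the transition state is central.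

The balance between the two isomers is the last question. The calculation gives a -1.0 kcal/mol reaction energy in electronic energy at B3LYP-D3/TZVP in the gas phase (between the molecules of the two sides, each as the data set optimised it on its own). For the back reaction it gives a reverse barrier of 48.8 kcal/mol in electronic energy at B3LYP-D3/TZVP in the gas phase (above the product as the data set optimised it on its own).

Answer: a barrier of 47.8 kcal/mol in electronic energy at B3LYP-D3/TZVP in the gas phase (above the reactant as the data set optimised it on its own); a reaction energy of -1.0 kcal/mol in electronic energy at B3LYP-D3/TZVP in the gas phase (between the molecules of the two sides, each as the data set optimised it on its own).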